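Start with the groups on the reacting atoms in this scheme, `COC(OC)[N+:4]([BH3-:6])=[C:1](C)C>>COC(OC)[N:4]([BH2:6])[CH:1](C)C`: two methyl groups on C1, a dimethoxymethyl group on N4, and three hydrogens on B6, H6 among them. As drawn, from left to right, this step is a hydride shift from boron to carbon in the Lewis adduct of a borane and an imine. The step starts from the Lewis adduct of the borane and the imine, and the B-N bond stays; the saddle point and the path are computed here for that adduct alone, in the gas phase. The left-hand molecule is drawn as a single neutral species with separated formal charges, plus on N4 and minus on B6, and with a double bond between C1 and N4. In that drawing C1 has three neighbours and carries no hydrogen of its own, while B6 has four neighbours. The right-hand molecule is also a single species, and it is drawn with no formal charges at all. Its nitrogen N4 bears an isopropyl group whose point of attachment is C1, and B6 keeps two hydrogens. One new bond stands on the product side: H6-C1. One bond is gone: B6-H6. C1-N4 drops to a single bond. In the product C1 has four neighbours and B6 three. In this class one molecule becomes another; both reaction energies are differences between the reactant and the product, each at its lowest located minimum, product side less reactant side; the geometries, the harmonic frequencies and the energies all come from one level, B3LYP-D3(BJ)/def2-SVP in the gas phase. The correction of this step is +2.5 kcal/mol: its reaction energy is -26.4 kcal/mol in electronic energy and -23.9 kcal/mol with zero-point energy. Zero-point energy is what vibrations hold even at absolute zero; as many molecules leave as entered, and what changes is how stiff the vibrations are. Over all 14,077 computed steps in which one molecule becomes another, whatever their class, none larger than 26 non-hydrogen atoms, the corrections centre on a median of 0.0 kcal/mol, with four in five between -0.9 kcal/mol and +1.8 kcal/mol; so a step of no known class is estimated by its electronic reaction energy unchanged, with 1.8 kcal/mol as the margin. In this one class 90 steps are counted: median correction +1.8 kcal/mol, four fifths of them between +1.1 kcal/mol and +2.8 kcal/mol; this step lies inside that range. The class's rule gives a further step's reaction energy with zero-point energy as its electronic reaction energy plus 1.8 kcal/mol, give or take 1.0 kcal/mol, as far as that range reaches from the median; it is the correction's spread that the margin measures: how accurate the reaction energy is at this level is another matter. On this step the coarser rule adds nothing: -26.4 kcal/mol against -23.9 kcal/mol computed, 2.5 kcal/mol apart, outside the coarser rule's margin of 1.8 kcal/mol. The class's rule, worked likewise: -26.4 kcal/mol plus 1.8 kcal/mol gives -24.6 kcal/mol, 0.7 kcal/mol from the computed -23.9 kcal/mol, inside the class's margin of 1.0 kcal/mol; here the class's rule comes nearer.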